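`C[C@H:6]1[CH:4]=[C:5](C2CCC2)[CH2:9][S:2]1(=O)=O>>C/[CH:6]=[CH:4]/[C:5](C1CCC1)=[CH2:9].O=[S:2]=O`

`C[C@H:6]1[CH:4]=[C:5](c2ccco2)[CH2:9][S:2]1(=O)=O>>C/[CH:6]=[CH:4]/[C:5](c1ccco1)=[CH2:9].O=[S:2]=O`

Read from left to right, both reactions drawn here are of one class: each is a cheletropic loss of sulfur dioxide from a 3-sulfolene to a diene.

The cyclobutyl member and the 2-furyl member share one reacting core: a five-membered ring of S2, C6, C4, C5 and C9, in which S2 carries two oxygen atoms, C4 and C5 are joined by the ring's double bond, and C6 bears a methyl group. In both, C6-S2 and C9-S2 break, and S2 leaves with its two oxygen atoms. No bond forms between atoms that were unbonded in the ring. C6-C4 rises to a double bond, C5-C9 rises to a double bond, and C4-C5 drops to a single bond. The ring is thereby opened to a chain of four carbons, C6, C4, C5 and C9, with the methyl group on C6 and a methylene end at C9. The one group that is changed sits on C5. In the cyclobutyl member it is a saturated four-membered carbon ring; in the 2-furyl member it is a five-membered ring of four carbons and one oxygen with two double bonds, attached through a carbon next to that oxygen. C5 holds neither breaking bond: it is bonded to C9, which loses its bond to S2, and C4 stands between it and C6. Each member's diene keeps its group on C5, and sulfur dioxide is the second product in both.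

Which barrier is the lower is said only for gaps over 1.0 kcal/mol; for either member a barrier is the height above the reactant at its lowest located minimum; the numbers compared are electronic energies in the gas phase; the energies at both levels rest on the geometries optimised at B3LYP-D3(BJ)/def2-SVP. The cyclobutyl member comes to a barrier of 32.7 kcal/mol at M06-2X/def2-TZVP, the 2-furyl member to one of 31.2 kcal/mol: the two lie 1.5 kcal/mol apart, and the 2-furyl member has the lower barrier. The barriers at ωB97M-V/def2-TZVP are 34.5 kcal/mol for the cyclobutyl member and 33.3 kcal/mol for the 2-furyl member, a gap of 1.2 kcal/mol with the 2-furyl member as the lower. From M06-2X/def2-TZVP to ωB97M-V/def2-TZVP the cyclobutyl member's barrier moves by +1.8 kcal/mol and the 2-furyl member's by +2.1 kcal/mol; the gap, the 2-furyl member's barrier less the cyclobutyl member's, goes from -1.5 kcal/mol to -1.2 kcal/mol: a move of 0.3 kcal/mol. Among 397 counted pairs that 293 reactions of the class form, by size, the median move is 2.1 kcal/mol for a barrier and 0.2 kcal/mol for a gap, and eight gaps of ten move by 0.4 kcal/mol or less; among the 240 pairs with a called gap at M06-2X/def2-TZVP the order is the same at ωB97M-V/def2-TZVP for 227, the other way round for none and too close to call for 13; this pair is one of those counted. When a further pair of the class is taken up, the gap at M06-2X/def2-TZVP carries over to ωB97M-V/def2-TZVP as it is, within 0.4 kcal/mol in eight cases of ten; against a gap's 0.2 kcal/mol, a barrier's own median move is 2.1 kcal/mol: twice as much or more; none of these numbers says how accurate either level is. Worked on this pair: a move of 0.3 kcal/mol, within the allowance of 0.4 kcal/mol; the order of the two holds, with the 2-furyl member the lower at M06-2X/def2-TZVP as at ωB97M-V/def2-TZVP.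

How often such an estimate holds was counted on some computed cases of the class; for further cases it may hold less often.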